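`O=[C:9]=[CH:3]/[CH:2]=[C:4](/c1ccco1)[CH:7]=[CH2:1]`

Let us start with the left-hand structure and walk along its chain on the board. At one end sits C9, the ketene carbon, which carries the oxygen and is double-bonded both to that oxygen and to C3. C3 and C2 each bear one hydrogen and are joined by a single bond. C2 is double-bonded to C4, and C4 is the branch point of the molecule: it bears a furan ring and it also bears C7. C7 is double-bonded to C1, and C1 is the methylene end of the chain. So the chain from C9 to C1 counts six carbons, its two ends carry the oxygen and two hydrogens, and the furan ring hangs on an inner atom of the chain.

We write the whole step down: `O=[C:9]=[CH:3]/[CH:2]=[C:4](/c1ccco1)[CH:7]=[CH2:1]>>O=[C:9]1[CH2:1][CH:7]=[C:4](c2ccco2)[CH:2]=[CH:3]1`.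

The step drawn here, read from left to right, is a six-electron ring closure of a dienylketene to a cyclohexa-2,4-dienone.

Reading across the arrow, C9-C1 forms, and it is the one new bond on the board. The right-hand structure has a six-membered ring with a carbonyl group in it. Around that ring, C3-C2 rises to a double bond and C4-C7 rises to a double bond. C9-C3 drops to a single bond, C2-C4 drops to a single bond, and C7-C1 drops to a single bond. The furan ring keeps its bonds as drawn.

Now to a forecaster who saw these structures and no numbers. The forecaster reasoned that C9 would be an electrophilic end with an in-plane orbital ready to accept the new bond from C1. It reasoned that this closure would be easier than that of a plain triene. The forecaster thought the furyl group on C4 would push density toward C1 and lower the barrier further, but it mistook the direction of that push: a donor on C4 sends π density toward C2, not C1. The forecaster argued that the strong carbonyl of the product would make the closure clearly downhill and that this would pull the transition state toward the reactant side. It argued that the new ring would still need the two ends to come appreciably close. The forecaster concluded that the transition state would be central. The forecaster pictured a single bond formation with no intermediate, so the path should run in one stage.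

Time to put energies on the board, with one convention: the level is B3LYP-D3(BJ)/def2-SVP in the gas phase and the energies are given in electronic energy, unless something else is named; a barrier is counted from the minimum at the reactant end of the path. For the bonds, by bond order is meant the Wiberg bond order in the IAO basis, by charge the IAO charge.

The bond we watch is C9-C1. It is the one new bond in the drawing, and each stop gives its length and its bond order. We stop on the climb and look at the distance between the two chain ends: at 25% of the stretch of the path in which the bonds change the electronic energy at B3LYP-D3(BJ)/def2-SVP in the gas phase is 5.9 kcal/mol above the minimum at the reactant end of the path, with C9-C1 at 2.34 Å (bond order 0.16).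

Where along the stretch is the top of the climb? The transition state comes at 39% of the stretch of the path in which the bonds change.

And how high is that top? The calculation gives a barrier of 7.0 kcal/mol in electronic energy above the minimum at the reactant end of the path at B3LYP-D3(BJ)/def2-SVP in the gas phase. Beside it we write a barrier of 10.9 kcal/mol in electronic energy above the minimum at the reactant end of the path at ωB97M-V/def2-TZVP//B3LYP-D3(BJ)/def2-SVP in the gas phase.

On the height of the climb, the blind forecast of 18.0 kcal/mol for the barrier in electronic energy above the minimum at the reactant end of the path at B3LYP-D3(BJ)/def2-SVP in the gas phase came out 11.0 kcal/mol too high.

The blind forecast that the transition state would be central does not hold: judged by how far the bond changes have come, the transition state is early.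

The forecast that the path would run in one stage holds: the path runs in one stage.

We keep our eyes on the new bond. C9-C1 is half changed at 55% of the stretch of the path in which the bonds change.

On the other side of the saddle point we look at the same two atoms again: at 77% of the stretch of the path in which the bonds change the electronic energy at B3LYP-D3(BJ)/def2-SVP in the gas phase is 8.2 kcal/mol below the minimum at the reactant end of the path, with C9-C1 at 1.82 Å (bond order 0.77).

The point at 77% of that stretch is not the path's end: its energy stands 19.2 kcal/mol above the minimum at the product end of the path. The closure has a -27.4 kcal/mol reaction energy in electronic energy between the minima at the two ends of the path at B3LYP-D3(BJ)/def2-SVP in the gas phase.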